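`Clc1cccc([C:4](=[CH2:7])[N-:5][N+:8]#[C:3]c2ccccc2)c1>>Clc1cccc([C:4]2=[N:5][N:8]=[C:3](c3ccccc3)[CH2:7]2)c1`

`FC(F)[C:4](=[CH2:7])[N-:5][N+:8]#[C:3]c1ccccc1>>FC(F)[C:4]1=[N:5][N:8]=[C:3](c2ccccc2)[CH2:7]1`

Read from left to right, both reactions drawn here are of one class: each is a 1,5-electrocyclisation of an N-vinyl nitrile imine.

A single group separates the two structures: the substituent on C4 is a 3-chlorophenyl group in the 3-chlorophenyl member and a difluoromethyl group in the difluoromethyl member. The remainder of the two molecules is identical. Each reactant is an open chain of five heavy atoms. At one end stands C3, which bears an unsubstituted phenyl ring and is drawn with a triple bond to N8. N8 carries a formal positive charge and is joined to N5, which carries a formal negative charge. N5 is joined to C4, and C4 is doubly bonded to the terminal methylene carbon C7. In both members the new bond is C3-C7, which closes the chain into a ring, and no bond breaks as drawn. Other bonds are redrawn in the same step: C4-C7 drops to a single bond, N5-C4 rises to a double bond, and C3-N8, triple in the reactant, is drawn double in the product. The varied group stands on C4, an atom that keeps its three neighbours through the reaction. C4 is directly bonded to C7, one end of the new bond. Each product is a neutral five-membered ring of two adjacent nitrogens and three carbons, in which the methylene carbon lies between the two ring carbons that carry the substituents.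

Which barrier is the lower is said only for gaps over 1.0 kcal/mol; the kind of energy and the level stay the same throughout: electronic energy, at B3LYP-D3(BJ)/def2-SVP; both media are asked on one set of geometries, optimised in the gas phase; for either member a barrier is the height above the reactant at its lowest located minimum.

The 3-chlorophenyl member comes to a barrier of 16.2 kcal/mol in the gas phase, the difluoromethyl member to one of 18.2 kcal/mol; between the two lies a gap of 2.0 kcal/mol, the 3-chlorophenyl member being the lower.

In a conductor-like polarizable continuum model of toluene one finds a barrier of 16.1 kcal/mol for the 3-chlorophenyl member and of 17.9 kcal/mol for the difluoromethyl member; between the two lies a gap of 1.8 kcal/mol, the 3-chlorophenyl member being the lower.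

The barriers move by -0.1 kcal/mol for the 3-chlorophenyl member and by -0.3 kcal/mol for the difluoromethyl member between the gas phase and the conductor-like model of toluene; the gap between the two, counted as the difluoromethyl member's barrier less the 3-chlorophenyl member's, changes from +2.0 kcal/mol to +1.8 kcal/mol, by 0.2 kcal/mol.

Over 86 counted pairs, made of 59 reactions of this class, the median size of a barrier's move is 0.3 kcal/mol, that of a gap's move 0.2 kcal/mol; 0.4 kcal/mol or less holds for eight of ten gaps; of the 41 pairs whose gap is called in the gas phase, the order is kept in the conductor-like model of toluene by 32, turned round by none and too close to call for 9; this pair is among those counted.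

Should a further pair of this class come up, the gap in the gas phase stands for the gap in the conductor-like model of toluene, give or take 0.4 kcal/mol in eight cases of ten; a single barrier moves further, though by less than twice as much: 0.3 kcal/mol in the median against 0.2 kcal/mol; these numbers are on the change of medium alone, not on how true the continuum model is.

For this pair the gap's move is 0.2 kcal/mol: within the 0.4 kcal/mol of eight in ten; the pair's order holds: the 3-chlorophenyl member has the lower barrier in the gas phase and in the conductor-like model of toluene.

How often such an estimate holds was counted on some computed cases of the class; for further cases it may hold less often.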